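Student: How high is the barrier for this step, and how far does that number differ from one level of theory to the next?

Tutor: Start with the drawing: `CC(=O)O/[CH:4]=[CH:7]\[CH:2]=[CH2:9].FC(F)C[CH:6]=[O:8]>>CC(=O)O[C@@H:4]1[CH:7]=[CH:2][CH2:9][O:8][C@H:6]1CC(F)F`. Look first at the atoms that react. C4 carries the oxygen of the acetate ester group, and it is one end of the chain C4, C7, C2, C9. The other end of that chain, C9, is a plain methylene end. The second molecule offers C6 and O8. C6 is the aldehyde carbon; it carries one hydrogen and a methylene group, and that methylene is joined to a carbon with two fluorines. O8 is the carbonyl oxygen.

Now read off what must change. Two bonds form: C4-C6 and C9-O8. C6-O8 drops to a single bond, C4-C7 and C2-C9 each drop to a single bond, and C7-C2 rises to a double bond. The product has a six-membered ring of C4, C7, C2, C9, O8 and C6, with the ester group on C4 and the fluorinated chain on C6.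

The step drawn here, read from left to right, is a hetero-Diels-Alder reaction of a diene with a heterodienophile.

At the saddle point the reacting atoms form a ring of six atoms, and its shape is endo. The saddle point and the minima on both sides were optimised at B3LYP-D3(BJ)/def2-SVP; every other level here is a single point on those geometries. Two questions are open. How high is the saddle point? And how far does the number differ from level to level?

The setting, unless another is named: electronic energy, B3LYP-D3(BJ)/def2-SVP, the gas phase, with a barrier measured from the separated molecules.

Begin with the level of the geometry, where the step has a barrier that comes to 22.7 kcal/mol above the separated molecules, in electronic energy at B3LYP-D3(BJ)/def2-SVP in the gas phase. Beside it stands a reaction energy that comes to -27.4 kcal/mol between the separate, relaxed molecules of the two sides, in electronic energy at B3LYP-D3(BJ)/def2-SVP in the gas phase.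

Take the next single point, which brings a barrier that comes to 21.1 kcal/mol above the separated molecules, in electronic energy at PBE0-D3(BJ)/def2-SVP//B3LYP-D3(BJ)/def2-SVP in the gas phase. The two sides are then separated by a reaction energy that comes to -35.2 kcal/mol between the separate, relaxed molecules of the two sides, in electronic energy at PBE0-D3(BJ)/def2-SVP//B3LYP-D3(BJ)/def2-SVP in the gas phase. Set against the level of the geometry, going from B3LYP-D3(BJ)/def2-SVP to PBE0-D3(BJ)/def2-SVP//B3LYP-D3(BJ)/def2-SVP, in electronic energy in the gas phase, lowers the barrier, counted from the separated molecules, by 1.6 kcal/mol.

The remaining single point brings a barrier that comes to 27.0 kcal/mol above the separated molecules, in electronic energy at M06-2X/6-311+G(d,p)//B3LYP-D3(BJ)/def2-SVP in the gas phase. For the two sides, the calculation finds a reaction energy that comes to -30.4 kcal/mol between the separate, relaxed molecules of the two sides, in electronic energy at M06-2X/6-311+G(d,p)//B3LYP-D3(BJ)/def2-SVP in the gas phase. Set against the level of the geometry once again, going from B3LYP-D3(BJ)/def2-SVP to M06-2X/6-311+G(d,p)//B3LYP-D3(BJ)/def2-SVP, in electronic energy in the gas phase, raises the barrier, counted from the separated molecules, by 4.3 kcal/mol.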